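`CC[N:7]=[N+:4]=[N-:6].C=CC(=O)[CH:9]=[CH2:2]`

Student: If the ethyl group on N7 of the azide is replaced by a cyanomethyl group, what happens to the ring-forming step?

Tutor: How far does a change on N7 reach, into the barrier and across the reacting atoms? Start with the ethyl member as drawn: `CC[N:7]=[N+:4]=[N-:6].C=CC(=O)[CH:9]=[CH2:2]>>C=CC(=O)[C@@H:9]1[N:6]=[N:4][N:7](CC)[CH2:2]1`. The azide chain runs N7, N4, N6, and the ketone `C=CC(=O)[CH:9]=[CH2:2]` offers its C2-C9 double bond. N7 forms a new bond to C2, and N6 forms a new bond to C9, so a five-membered ring closes. In the drawn product, C2-C9 drops to a single bond, and N7-N4 drops to a single bond as well. The second vinyl group and the carbonyl group stay outside the ring.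

The cyanomethyl member keeps this ketone and uses the azide `N#CC[N:7]=[N+:4]=[N-:6]`. The varied group therefore stands directly on N7, an atom that gains a bond, and its cyano group is one carbon away from N7. Two questions are open. Does the barrier change, and in which direction? Does the effect stay around N7 and C2, or does it reach N6 at the other end of the chain?

For the energies, here the level is ωB97M-V/def2-TZVP//B3LYP-D3(BJ)/def2-SVP in the gas phase, energies are told in electronic energy and a barrier is measured from the separated molecules, save where something else is named. Now compare the two members: from the ethyl member to the cyanomethyl member the barrier in electronic energy above the separated molecules at ωB97M-V/def2-TZVP//B3LYP-D3(BJ)/def2-SVP in the gas phase goes up by 1.7 kcal/mol, from 11.9 kcal/mol to 13.6 kcal/mol.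

Next, look inside each transition state, where the reacting atoms form a ring of five atoms and the carbonyl group on C9 is s-cis. Charges are IAO charges and bond orders are Wiberg bond orders in the IAO basis, at B3LYP-D3(BJ)/def2-SVP. The change was made on N7, so begin there, with its new bond to C2, and then widen the view to C9 and to the overall progress of both new bonds. The two members are about the same in the mean share of their change in bond order that the two forming bonds have made, the charge on N7, the charge on C2, the charge on C9 and the synchronicity, all at the transition state. That leaves N6, the atom at the far end of the chain from the varied group. The charge on N6 at the transition state of the ethyl member, -0.14 e, is more negative than that at the transition state of the cyanomethyl member, -0.11 e.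

Where along the path do these structures stand? In the calculation, the transition state is early in both members.

And where does the step end, once the ring is closed? The reaction energy in electronic energy between the separate, relaxed molecules of the two sides at ωB97M-V/def2-TZVP//B3LYP-D3(BJ)/def2-SVP in the gas phase for the ethyl member, -30.7 kcal/mol, is higher than that for the cyanomethyl member, -33.1 kcal/mol.

Finally, the calculation that produced the geometries has a pair of barriers of its own: the barrier in electronic energy above the separated molecules at B3LYP-D3(BJ)/def2-SVP in the gas phase for the cyanomethyl member, 8.2 kcal/mol, is higher than that for the ethyl member, 6.0 kcal/mol.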